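`C[C:1](C)=[N+:3]=[N-:2].CCO[CH:5]=[C:8](C)C`

Two methyl groups sit on C1 of `C[C:1](C)=[N+:3]=[N-:2]`, and C1 is doubly bonded to N3, the central nitrogen, which carries the formal positive charge; the terminal N2 carries the formal negative charge. In `CCO[CH:5]=[C:8](C)C` a double bond joins C5 and C8. C5 carries one hydrogen and an ethoxy group, attached through its oxygen, while C8 carries two methyl groups and no hydrogen. The reacting atoms therefore hold four methyl groups between them, two on C1 and two on C8, and one ethoxy group on C5. With its reacting atoms labelled, the step is `C[C:1](C)=[N+:3]=[N-:2].CCO[CH:5]=[C:8](C)C>>CCO[CH:5]1[C:1](C)(C)[N:3]=[N:2][C:8]1(C)C`.

As drawn, from left to right, this step is a 1,3-dipolar cycloaddition of a diazo compound to an alkene.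

Two bonds form, C1-C5 and N2-C8, and they close a ring of five atoms: C1, N3, N2, C8 and C5. C1-C5 joins the carbon of the diazo group to the carbon with the ethoxy group, and N2-C8 joins the terminal nitrogen to the carbon with the two methyl groups. N3 and N2 stand joined by a double bond in the ring as drawn, and neither nitrogen carries a formal charge there. In that ring C5 stands between C1 and C8, each of which keeps its two methyl groups, so the carbon with the ethoxy group has two ring neighbours that bear no hydrogen. C1-N3 drops to a single bond, and C5-C8 drops to a single bond as well.

In what comes next, bond orders are Wiberg bond orders in the IAO basis and charges are IAO charges, and here the level is B3LYP-D3(BJ)/def2-SVP in the gas phase, energies are told in electronic energy and a barrier is measured from the complex of the two partners, save where something else is named. The pairs of atoms to watch are C1 with C5 and N2 with C8: the point at 3% of the stretch of the path in which the bonds change has an electronic energy at B3LYP-D3(BJ)/def2-SVP in the gas phase of 11.8 kcal/mol above the complex of the two partners, with 2.62 Å for C1-C5 (bond order 0.06), 2.59 Å for N2-C8 (0.05). Where does the transition state lie? The transition state comes at 37% of the stretch of the path in which the bonds change. How high does the transition state stand above the complex? The saddle point has a 20.3 kcal/mol barrier at B3LYP-D3(BJ)/def2-SVP in the gas phase, in electronic energy, above the complex of the two partners. Next to it stands a 21.6 kcal/mol barrier at ωB97M-V/def2-TZVP//B3LYP-D3(BJ)/def2-SVP in the gas phase, in electronic energy, above the complex of the two partners. How far have the two forming bonds come at the transition state? At the transition state the two forming bonds stand, on average, at 32% of their change in bond order; under 40% counts as early and over 60% as late, so it is early; the per cent of the stretch measures something else, the place on the way. The path has a single stage.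

The same pairs, C1 with C5 and N2 with C8, are the ones to read once more: the point at 99% of the stretch of the path in which the bonds change has an electronic energy at B3LYP-D3(BJ)/def2-SVP in the gas phase of 17.7 kcal/mol below the complex of the two partners, with 1.64 Å for C1-C5 (bond order 0.91), 1.63 Å for N2-C8 (0.88). From the point at 99% of that stretch the energy has 6.9 kcal/mol yet to fall to the minimum at the product end of the path. The calculation gives a reaction energy of -24.6 kcal/mol at B3LYP-D3(BJ)/def2-SVP in the gas phase, in electronic energy, between the minima at the two ends of the path. With the geometries unchanged, a better level, ωB97M-V/def2-TZVP, gives this step a reaction energy of -34.6 kcal/mol.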